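`O=[C:3]1[CH:8]=[C:9](c2ccccc2)[C@H:1]1C1OCCO1>>O=[C:3]=[CH:8]/[C:9](c1ccccc1)=[CH:1]/C1OCCO1`

`O=[C:3]1[CH:8]=[C:9](c2ccccc2)[C@H:1]1C1CC1>>O=[C:3]=[CH:8]/[C:9](c1ccccc1)=[CH:1]/C1CC1`

One class holds both reactions shown: taken from left to right as drawn, either one is an electrocyclic ring opening of a cyclobutenone to a vinylketene.

The single change between the two structures is the group on C1: a 1,3-dioxolan-2-yl group in the 1,3-dioxolan-2-yl member, a cyclopropyl group in the cyclopropyl member. The 1,3-dioxolan-2-yl group is a saturated ring of five atoms, and its carbon of attachment is bonded to both of the ring's two oxygen atoms; the cyclopropyl group is a ring of three carbon atoms. The left-hand side of each reaction is a cyclobutenone, a ring of four carbon atoms that holds a ketone carbonyl and one carbon-carbon double bond and carries a phenyl substituent. In it, C3 bears the carbonyl oxygen, C8 is doubly bonded to C9, C9 carries the phenyl group, and C1, a stereocentre, is bonded to both C3 and C9. The right-hand side of each reaction is an open-chain vinylketene, with C3 and C8 in the ketene unit. In both members, C3-C1 breaks, C3-C8 rises to a double bond, C9-C1 rises to a double bond, and C8-C9 drops to a single bond. No pair of atoms unbonded on the left-hand side is bonded on the right-hand side. The varied group stands directly on C1, an atom whose bonds change, on both sides: on the left-hand side as a substituent of the ring carbon at one end of C3-C1, on the right-hand side at one end of the double bond C9-C1.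

Two reaction energies within 1.0 kcal/mol of each other are too close to call; otherwise the more negative one is named as the lower; both reaction energies are defined alike: the difference between the reactant and the product, each at its lowest located minimum, with the left-hand side subtracted; the reaction energies compared come from the single level B3LYP-D3(BJ)/def2-SVP, for the gas phase; the structures of reactants and products were optimised once, at B3LYP-D3(BJ)/def2-SVP, and their harmonic frequencies come from that level too; in the free energies the temperature is 298.15 K and each molecule is an ideal gas at 1 atm.

The 1,3-dioxolan-2-yl member's reaction energy in electronic energy amounts to 2.3 kcal/mol, the cyclopropyl member's to 0.0 kcal/mol, so that the cyclopropyl member lies 2.3 kcal/mol lower.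

Taken in free energy, the reaction energy is 0.2 kcal/mol in the 1,3-dioxolan-2-yl member's case and -2.0 kcal/mol in the cyclopropyl member's: the cyclopropyl member is lower in reaction energy by 2.2 kcal/mol.

Subtracting the 1,3-dioxolan-2-yl member's reaction energy from the cyclopropyl member's gives the energy of a formal exchange: the cyclopropyl member's reaction forwards, the 1,3-dioxolan-2-yl member's backwards.

From electronic energy to free energy, -2.1 kcal/mol is the shift of the 1,3-dioxolan-2-yl member's reaction energy and -2.0 kcal/mol that of the cyclopropyl member's; the difference between the two changes by 0.1 kcal/mol, from -2.3 kcal/mol to -2.2 kcal/mol.

For 275 counted pairs from 256 reactions of the class, the median shift of a reaction energy is 2.0 kcal/mol in size, the median change of a difference 0.5 kcal/mol; eight in ten differences change by 1.0 kcal/mol or less; a lower member is named in electronic energy in 198 pairs; in free energy that member stays lower in 188, gives way in none, and the call is too close in 10; this pair is one of the pairs counted for the class.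

For one more pair from the class, no correction is applied: the difference in electronic energy is taken over in free energy, and eight times out of ten that misses by 1.0 kcal/mol or less; the ranking is kept in 188 of 198 ranked pairs; a difference changes by 0.5 kcal/mol in the median, a reaction energy on its own shifts by 2.0 kcal/mol: at least twice as much; whether the harmonic treatment is right in itself, these counts do not say.

For this pair the rule is off by 0.1 kcal/mol, a miss within the 1.0 kcal/mol that covers eight pairs in ten; the ranking is the same both times: the cyclopropyl member lies lower in electronic energy and in free energy.

How often such an estimate holds was counted on some computed cases of the class; for further cases it may hold less often.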